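`N#C[C:3]1=[C:2](C#N)[C@@:10]2(C3CC3)[CH:9]=[CH:6][C@@H:1]1[CH2:7][CH2:11]2`

No bond has to be made between atoms that start apart; two bonds have to break, C10-C11 and C1-C7, in the reaction as drawn: `N#C[C:3]1=[C:2](C#N)[C@@:10]2(C3CC3)[CH:9]=[CH:6][C@@H:1]1[CH2:7][CH2:11]2>>N#C[c:3]1[c:2](C#N)[c:10](C2CC2)[cH:9][cH:6][cH:1]1.[CH2:7]=[CH2:11]`. As drawn, from left to right, this step is a retro-Diels-Alder loss of an alkene from a bicyclooctadiene to an arene.

The reactant `N#C[C:3]1=[C:2](C#N)[C@@:10]2(C3CC3)[CH:9]=[CH:6][C@@H:1]1[CH2:7][CH2:11]2` is a bicyclic diene with three two-carbon bridges between its bridgehead carbons, C1 and C10. One bridge is the pair C2 and C3, drawn with a double bond between them. A second is the pair C6 and C9, also drawn with a double bond. The third is the saturated pair C7 and C11, and C10-C11 and C1-C7 are the two bonds that tie it to the bridgeheads. Cyano groups sit on C2 and C3, a cyclopropyl group sits on C10, and one hydrogen sits on C1. C7 and C11 carry two hydrogens each. C1 and C10 are drawn as stereocentres in the reactant.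

The product side holds two molecules. `N#C[c:3]1[cH:1][cH:6][cH:9][c:10](C2CC2)[c:2]1C#N` is a benzene ring built from C1, C2, C3, C6, C9 and C10, with its three substituents on adjacent ring carbons and the cyclopropyl group next to a cyano group. `[CH2:7]=[CH2:11]` is ethene, made of C7 and C11, and C7-C11, drawn single in the reactant, is its double bond. C2-C3 and C6-C9, the drawn double bonds of the diene, become ring bonds of the arene, as do C10-C2, C10-C9, C3-C1 and C1-C6, all drawn single in the reactant.

Both reaction energies are differences between the separate, relaxed molecules of the two sides, product side less reactant side; geometries, harmonic frequencies and energies are all computed at B3LYP-D3(BJ)/def2-SVP in the gas phase; the class is one in which one molecule becomes two. The electronic reaction energy of this step, 0.2 kcal/mol, becomes -4.3 kcal/mol with zero-point energy: the correction amounts to -4.5 kcal/mol. Zero-point energy is what vibrations hold even at absolute zero; one molecule ends as two, so some vibrations have turned into free motion, and the product side holds less zero-point energy. Class aside, over 8,144 computed steps in which one molecule becomes two, none larger than 24 non-hydrogen atoms, the corrections centre on a median of -3.8 kcal/mol, with four in five between -5.0 kcal/mol and -2.4 kcal/mol; for any such step of a class not counted here: take 3.8 kcal/mol off its electronic reaction energy; margin 1.4 kcal/mol. In this class by itself 149 steps are counted: a median correction of -4.4 kcal/mol, with four in five from -4.9 kcal/mol to -3.6 kcal/mol; this step's own correction lies inside that range. For a further step of the class: take 4.4 kcal/mol off its electronic reaction energy to obtain the one with zero-point energy; margin 0.8 kcal/mol (how far that range reaches from its median); it is the correction's spread that the margin measures: how accurate the reaction energy is at this level is another matter. Worked on this step, the rule by the count of molecules gives -3.6 kcal/mol; computed: -4.3 kcal/mol; 0.7 kcal/mol apart, inside the count's margin of 1.4 kcal/mol. By the class's rule the estimate is 0.2 kcal/mol less 4.4 kcal/mol, or -4.2 kcal/mol: a gap of 0.1 kcal/mol to the computed -4.3 kcal/mol, inside that rule's margin of 0.8 kcal/mol; here the class's rule comes nearer.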